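Which bonds have to be made and which broken in the step `CC[C:2](=[O:6])[CH:7]=[C:5]=[O:3].CO[C:9]#[CH:1]>>CC[c:2]1[o:6][c:9](OC)[cH:1][c:5](=[O:3])[cH:7]1`?

The step drawn here, read from left to right, is a [4+2] cycloaddition of an alpha-oxoketene with an alkyne to a 4H-pyran-4-one.

O6-C9 and C5-C1 are the two new bonds on the product side, and no bond breaks outright. The left side holds two molecules. The alpha-oxoketene carries an ethyl group on C2, and C2 also bears the ketone oxygen O6. C2 is joined to C7, a carbon with one hydrogen, and C7 is doubly bonded to the ketene carbon C5, which is doubly bonded to O3. The alkyne has two carbons joined by a triple bond: C9 bears a methoxy group through that group's oxygen, and C1 is the chain end with one hydrogen. The right side holds one molecule, a six-membered ring with O6 as its one ring oxygen and five ring carbons. O6 stands between C2, which bears the ethyl group, and C9, which bears the methoxy group. C5 is the ring's carbonyl carbon, with O3 outside the ring, and it stands between C7 and C1, each with one hydrogen. O6-C2 drops to a single bond, C7-C5 drops to a single bond, C2-C7 rises to a double bond, and C9-C1 drops to a double bond.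

Reaction energies are differences between the separate, relaxed molecules of the two sides; one set of geometries, optimised at B3LYP-D3(BJ)/def2-SVP, serves both levels; electronic energies in the gas phase are used throughout. The reaction energy of this step is -75.4 kcal/mol at B3LYP-D3(BJ)/def2-SVP, -68.5 kcal/mol at B3LYP-D3(BJ)/def2-TZVP; that is a shift of +6.9 kcal/mol. In this class, with 277 steps counted, the same change of level shifts the reaction energy by +7.7 kcal/mol in the median, by +7.0 kcal/mol to +8.8 kcal/mol in eight of ten; this step is among those counted and lies under that span. Given a further step of the class, the reaction energy at B3LYP-D3(BJ)/def2-TZVP is estimated as the one at B3LYP-D3(BJ)/def2-SVP plus 7.7 kcal/mol, usually to within 1.1 kcal/mol, that span's farthest reach from its median; the margin is on the shift between the two levels alone, not on how accurate either level is. For this step the rule yields -75.4 kcal/mol plus 7.7 kcal/mol, that is -67.7 kcal/mol; the calculation at B3LYP-D3(BJ)/def2-TZVP has -68.5 kcal/mol, a gap of 0.8 kcal/mol, inside the margin; a step beyond the span's end nearer the median can still lie inside the margin, which is the span's longer side.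

How often such an estimate holds was counted on some computed cases of the class; for further cases it may hold less often.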